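The two structures and the ring they close stand side by side: `[N-:1]=[N+:8]=[O:2].C[Si](C)(C)[C:6]#[CH:3]>>C[Si](C)(C)[c:6]1[o:2][n:8][n:1][cH:3]1`. At first sight the forecaster thought that this chain of nitrogen, nitrogen and oxygen would be a weak and unreactive dipole.

The step drawn here, read from left to right, is a 1,3-dipolar cycloaddition of nitrous oxide to an alkyne. Partner A is `[N-:1]=[N+:8]=[O:2]`, which bears N1, O2 and N8, and partner B is `[CH:3]#[C:6][Si](C)(C)C`, which bears C3 and C6. In the drawing N1 and O2 are the two ends of the chain, and N8 stands between them. C3 carries the hydrogen of the triple bond, and C6 carries the trimethylsilyl group. Two bonds form, O2-C6 and N1-C3. The product holds a five-membered ring of O2, N8, N1, C3 and C6.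

What would the forecaster make of the two new contacts? It reasoned that the alkyne would donate into the empty orbital of the dipole. The forecaster thought that this orbital would have its largest lobe on N1. It expected N1-C3 to be the shorter contact at the transition state, and it expected O2-C6 at the silicon-bearing carbon to stay long.

How high should the climb be? The forecaster argued that the dipole was poorly matched to the alkyne, and it reasoned that the dipole would give up much of its own stabilization on the way up. It expected that loss to set the height of the barrier.

Where should the transition state stand on the path? The forecaster pictured a triple bond partly bent and lengthened, and it pictured a ring still open at the oxygen end. It concluded that the structure would be central.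

How long are the two contacts in the optimised structure? For the nitrogen end, the calculation has an N1-C3 distance of 1.95 Å at the transition state. The forecast of 2.05 Å for N1-C3 proved 0.10 Å too long, which counts as a hit. The oxygen end stands at an O2-C6 distance of 2.23 Å. The forecast of 2.40 Å for O2-C6 proved 0.17 Å too long. The closed ring, for comparison, has an N1-C3 distance of 1.38 Å at the product end of the path and an O2-C6 distance of 1.34 Å.

How far have the bonds come at that point? The charges are IAO charges and the bond orders are of Wiberg's kind, in the IAO basis, at B3LYP-D3(BJ)/def2-SVP. The two forming bonds carry a bond order of 0.43 for N1-C3 at the transition state and a bond order of 0.27 for O2-C6. Within the partners the structure shows a bond order of 1.43 for O2-N8, a bond order of 2.09 for N8-N1 and a bond order of 2.47 for C6-C3. N1-C3 stands at 34% of its change in bond order, and O2-C6 stands at 22% of its change in bond order. The two forming bonds have made 28% of their change in bond order on average, with a synchronicity of 0.78 at the transition state. On where the saddle point stands, the blind forecast that the transition state would be central does not hold: the transition state is early. Along the path the bonds change in one stage, and along the path O2-C6 lags behind N1-C3.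

What do the charges do at the two alkyne carbons? These atoms begin with C6 with a charge of -0.33 e at the reactant end of the path and C3 with a charge of -0.20 e. At the saddle point the same atoms show C6 with a charge of -0.26 e at the transition state and C3 with a charge of -0.17 e.

How do the frontier orbitals of the two partners line up? The gap from the HOMO of partner A to the LUMO of partner B at B3LYP-D3(BJ)/def2-SVP, 9.8 eV, is larger than the gap from the HOMO of partner B to the LUMO of partner A at B3LYP-D3(BJ)/def2-SVP, 7.0 eV.

What does reaching this geometry cost? The level is ωB97M-V/def2-TZVP//B3LYP-D3(BJ)/def2-SVP in the gas phase, the energies are given in electronic energy and a barrier is counted from the complex of the two partners, unless something else is named. The electronic distortion energy of partner A at B3LYP-D3(BJ)/def2-SVP in the gas phase, 30.7 kcal/mol, is larger than that of partner B, 7.2 kcal/mol. Next comes an electronic interaction energy of -17.4 kcal/mol between the two distorted partners at the transition state at B3LYP-D3(BJ)/def2-SVP in the gas phase.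

And the step as a whole? Across the path the calculation has a -37.0 kcal/mol reaction energy at ωB97M-V/def2-TZVP//B3LYP-D3(BJ)/def2-SVP in the gas phase, in electronic energy, between the minima at the two ends of the path.

How high is the climb? Two values are given for the single barrier on this path. The first is a barrier of 20.6 kcal/mol at B3LYP-D3(BJ)/def2-SVP in the gas phase, in electronic energy, above the separated molecules. The second is a barrier of 30.4 kcal/mol at ωB97M-V/def2-TZVP//B3LYP-D3(BJ)/def2-SVP in the gas phase, in electronic energy, above the complex of the two partners. The blind forecast of 27.0 kcal/mol for the barrier in electronic energy above the complex of the two partners at ωB97M-V/def2-TZVP//B3LYP-D3(BJ)/def2-SVP in the gas phase proved 3.4 kcal/mol too low.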